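`Clc1ccc(/[CH:9]=[S+:7]/[O-:5])cc1.Cl[C:1]#[CH:6]`

What sits on the reacting atoms? C9 carries a hydrogen and a chlorine-bearing benzene ring, S7 has a formal positive charge, and O5 has a formal negative one. On the other molecule, C1 holds a chlorine and C6 a hydrogen, with a triple bond between them. The full change, as drawn, is `Clc1ccc(/[CH:9]=[S+:7]/[O-:5])cc1.Cl[C:1]#[CH:6]>>Clc1ccc([C@H:9]2[S:7][O:5][C:1](Cl)=[CH:6]2)cc1`.

The step drawn here, read from left to right, is a 1,3-dipolar cycloaddition of a sulfine (a thiocarbonyl oxide) to an alkyne.

C9-C6 and O5-C1 form, closing a five-membered ring of C9, S7, O5, C1 and C6. C9-S7 drops to a single bond, and C6-C1 ends as a double bond.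

What should the climb cost? The forecaster thought the sulfine a fairly reactive dipole. It expected the conjugated aryl group on C9 to cost some distortion. The chlorine-bearing alkyne would be only a modestly activated partner, and its triple bond would have to bend both substituents back. The forecaster concluded that a reactive sulfine would keep the barrier somewhat below that of unactivated partners.

And what should the step release? The forecaster reasoned that two new single bonds would be gained at the expense of pi bonding. The weak sulfur-oxygen single bond and the sulfur-carbon single bond in the ring should limit the gain. It argued that turning a triple bond into a double bond plus two new single bonds would still pay strongly. It expected a clearly downhill step.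

What must be pinned down before any figure means something? What follows is electronic energy at ωB97M-V/def2-TZVP on geometries from B3LYP-D3(BJ)/def2-SVP in the gas phase wherever nothing else is named, with each barrier counted from the separated molecules.

How high, then, is the saddle point? The calculation arrives at a barrier in electronic energy above the separated molecules at ωB97M-V/def2-TZVP//B3LYP-D3(BJ)/def2-SVP in the gas phase that comes to 19.4 kcal/mol.

The blind forecast of 21.0 kcal/mol for the barrier in electronic energy above the separated molecules at ωB97M-V/def2-TZVP//B3LYP-D3(BJ)/def2-SVP in the gas phase lies 1.6 kcal/mol over the calculated value and counts as a hit.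

But molecules vibrate, so is a bare electronic energy enough? Adding zero-point energy brings a barrier in electronic energy with zero-point energy above the separated molecules at ωB97M-V/def2-TZVP//B3LYP-D3(BJ)/def2-SVP in the gas phase that comes to 20.1 kcal/mol. Enthalpy brings a barrier in enthalpy above the separated molecules at ωB97M-V/def2-TZVP//B3LYP-D3(BJ)/def2-SVP in the gas phase that comes to 19.5 kcal/mol.

What quantity should a sceptic ask for when the question is about a rate? The free energy of activation is the free-energy difference between the saddle point and the starting molecules at a chosen temperature and standard state. The harmonic treatment yields a barrier in free energy (harmonic, 1 atm) above the separated molecules at ωB97M-V/def2-TZVP//B3LYP-D3(BJ)/def2-SVP in the gas phase that comes to 31.5 kcal/mol.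

How much hangs on the low modes? Treating them after Grimme yields a barrier in free energy (low modes after Grimme, 1 atm) above the separated molecules at ωB97M-V/def2-TZVP//B3LYP-D3(BJ)/def2-SVP in the gas phase that comes to 31.9 kcal/mol.

And the standard state? The harmonic treatment at the molar standard state stands at a barrier in free energy (harmonic, 1 M) above the separated molecules at ωB97M-V/def2-TZVP//B3LYP-D3(BJ)/def2-SVP in the gas phase that comes to 29.6 kcal/mol. Low modes after Grimme at that same standard state stand at a barrier in free energy (low modes after Grimme, 1 M) above the separated molecules at ωB97M-V/def2-TZVP//B3LYP-D3(BJ)/def2-SVP in the gas phase that comes to 30.0 kcal/mol.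

Where does the step lead? The calculation finds a -57.7 kcal/mol reaction energy in electronic energy between the separate, relaxed molecules of the two sides at ωB97M-V/def2-TZVP//B3LYP-D3(BJ)/def2-SVP in the gas phase.

The blind forecast of -33.0 kcal/mol for the reaction energy in electronic energy between the separate, relaxed molecules of the two sides at ωB97M-V/def2-TZVP//B3LYP-D3(BJ)/def2-SVP in the gas phase lies 24.7 kcal/mol over the calculated value.

The step also has a -55.2 kcal/mol reaction energy in electronic energy between the minima at the two ends of the path at ωB97M-V/def2-TZVP//B3LYP-D3(BJ)/def2-SVP in the gas phase. The same path carries a -62.4 kcal/mol reaction energy in electronic energy between the minima at the two ends of the path at B3LYP-D3(BJ)/def2-SVP in the gas phase.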